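A: Both reactants are four-membered rings with one oxygen, `C[C:4]1=[CH:3][C@H:1](F)[O:6]1` and `C[C:4]1=[CH:3][C@@H:1](c2ccncc2)[O:6]1`. In each, a methyl group sits on C4, C3 carries a hydrogen, and C1 carries a hydrogen and the group that varies: fluoro in one member, 4-pyridyl in the other.

B: Where does that group stand relative to the reacting atoms?

A: Directly on one of them. O6-C1 breaks, and that bond ends at C1. O6-C4 rises to a double bond, C3-C1 rises to a double bond, and C4-C3 drops to a single bond.

B: What would one expect from the structures alone?

A: The forecaster reasoned that fluorine would give lone-pair density to the stretching carbon-oxygen bond. It expected that donation to stabilise the transition state. It also expected a cost in the reactant, where fluorine and oxygen share one carbon. The forecaster judged that the 4-pyridyl group would give only moderate help through conjugation. It concluded that the donor effect should outweigh that cost. It expected the fluoro member to have the lower barrier, and it guessed a size for the gap between the two members. Barriers are counted from the reactant at its lowest located minimum; unless something else is named they are given in electronic energy, in the gas phase, at ωB97M-V/def2-TZVP//B3LYP-D3(BJ)/def2-SVP. On the direction of the effect, the blind forecast that the fluoro member would have the lower barrier holds: the barrier in electronic energy above the reactant at its lowest located minimum at ωB97M-V/def2-TZVP//B3LYP-D3(BJ)/def2-SVP in the gas phase for the 4-pyridyl member, 23.8 kcal/mol, is higher than that for the fluoro member, 22.5 kcal/mol.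

B: And the size of the gap?

A: The blind forecast of 4.0 kcal/mol for the gap by which the fluoro member would lie below the other, both barriers taken in electronic energy above the reactant at its lowest located minimum at ωB97M-V/def2-TZVP//B3LYP-D3(BJ)/def2-SVP in the gas phase, came out 2.7 kcal/mol too large.

B: What does the change from 4-pyridyl to fluoro do to the barrier, then?

A: The barrier in electronic energy above the reactant at its lowest located minimum at ωB97M-V/def2-TZVP//B3LYP-D3(BJ)/def2-SVP in the gas phase of the fluoro member lies 1.3 kcal/mol below that of the 4-pyridyl member.

B: Now the transition states. The change sits on C1, and O6-C1 is the bond that breaks. What charge does each end carry?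

A: By bond order is meant the Wiberg bond order in the IAO basis, by charge the IAO charge, at B3LYP-D3(BJ)/def2-SVP. Starting at the carbon that bears the group, the charge on C1 at the transition state of the fluoro member, 0.35 e, is more positive than that at the transition state of the 4-pyridyl member, 0.08 e.

B: And the oxygen end of the same bond?

A: The charge on O6 at the transition state of the 4-pyridyl member, -0.44 e, and that at the transition state of the fluoro member, -0.44 e, are about the same.

B: Where along the path does the saddle point stand?

A: The transition state is central in both members.

B: Where does the step end?

A: Each ring opens to an open-chain ketone, `CC(=O)/C=C/F` from the fluoro member and `CC(=O)/C=C/c1ccncc1` from the 4-pyridyl member. The reaction energy in electronic energy between the separate, relaxed molecules of the two sides at ωB97M-V/def2-TZVP//B3LYP-D3(BJ)/def2-SVP in the gas phase for the 4-pyridyl member, -25.9 kcal/mol, is lower than that for the fluoro member, -20.5 kcal/mol.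

B: What do the barriers look like at the level of the geometries?

A: The barrier in electronic energy above the reactant at its lowest located minimum at B3LYP-D3(BJ)/def2-SVP in the gas phase for the 4-pyridyl member, 19.9 kcal/mol, and that for the fluoro member, 19.7 kcal/mol, are about the same.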